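`C=CC[N:9]=[N+:5]=[N-:1].CC(=O)[C:6](C)=[CH2:7]`

Five atoms make up the ring in which the bonds of this series change: N9, N5 and N1 of a chain of three nitrogens, and C6 and C7 of a carbon-carbon double bond. The allyl member shows them with their labels in `C=CC[N:9]=[N+:5]=[N-:1].CC(=O)[C:6](C)=[CH2:7]>>C=CC[N:9]1[N:5]=[N:1][CH2:7][C@:6]1(C)C(C)=O`. Two bonds form, N9-C6 and N1-C7, and each end of the nitrogen chain ties onto one end of the double bond. Read across the arrow, N9-N5 drops to a single bond and C6-C7 drops to a single bond, while N5-N1 is drawn double on both sides. The formal charges on N5 and N1 of the drawn reactant are gone in the product, `C=CC[N:9]1[N:5]=[N:1][CH2:7][C@:6]1(C)C(C)=O`, which holds a ring of five atoms. In that product C6 is bonded to N9, to C7, to a methyl group and to the carbon of a carbonyl group.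

The partner of the nitrogen chain is the same molecule in every member, `[CH2:7]=[C:6](C)C(C)=O`. Its C7 is a methylene end, and its C6 bears the methyl group and the carbonyl group, which stays outside the ring. What varies is the group on N9, seen in `C=CC[N:9]=[N+:5]=[N-:1]`, `COC[N:9]=[N+:5]=[N-:1]`, `CC[N:9]=[N+:5]=[N-:1]` and `C[N:9]=[N+:5]=[N-:1]`: allyl, methoxymethyl, ethyl and methyl. That group therefore stands directly on a reacting atom, the nitrogen that bonds to C6. N1, at the other end of the chain, carries no group in any member, and it is N1 that meets C7.

The drawn structures allow a grouping. In all four members a carbon is attached to N9. In the allyl, methoxymethyl and ethyl members this carbon is a methylene carbon with a further group on it, whereas in the methyl member it carries hydrogens alone. Within the first group, the next atom along is a carbon in the allyl and ethyl members and an oxygen in the methoxymethyl member. The allyl member alone has a second carbon-carbon double bond, and that one is drawn unchanged on both sides of the arrow. The ring at the transition state has five atoms in every member.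

Two questions are open. How high is the barrier for each member? And which other quantity changes from member to member along with it? The answers describe these four computed paths and nothing beyond them.

For the energies, energies are given in electronic energy at ωB97M-V/def2-TZVP//B3LYP-D3(BJ)/def2-SVP in the gas phase and a barrier is counted from the separated molecules, unless something else is named. The barriers come here in pairs. In one pair, the barrier in electronic energy above the separated molecules at ωB97M-V/def2-TZVP//B3LYP-D3(BJ)/def2-SVP in the gas phase for the allyl member, 18.2 kcal/mol, and that for the methoxymethyl member, 18.1 kcal/mol, are about the same. In the other pair, the barrier in electronic energy above the separated molecules at ωB97M-V/def2-TZVP//B3LYP-D3(BJ)/def2-SVP in the gas phase for the ethyl member, 17.1 kcal/mol, and that for the methyl member, 17.0 kcal/mol, are about the same. Across the four members the calculation places a range of 1.2 kcal/mol between the lowest and the highest value of the barrier in electronic energy above the separated molecules at ωB97M-V/def2-TZVP//B3LYP-D3(BJ)/def2-SVP in the gas phase in the series.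

The reaction energy is the next quantity to set beside these barriers. Ring closure comes with a reaction energy for the allyl member of -28.4 kcal/mol in electronic energy between the separate, relaxed molecules of the two sides at ωB97M-V/def2-TZVP//B3LYP-D3(BJ)/def2-SVP in the gas phase. Next to it stands a reaction energy for the methoxymethyl member of -29.9 kcal/mol in electronic energy between the separate, relaxed molecules of the two sides at ωB97M-V/def2-TZVP//B3LYP-D3(BJ)/def2-SVP in the gas phase. A third value is a reaction energy for the ethyl member of -29.4 kcal/mol in electronic energy between the separate, relaxed molecules of the two sides at ωB97M-V/def2-TZVP//B3LYP-D3(BJ)/def2-SVP in the gas phase. The fourth is a reaction energy for the methyl member of -29.7 kcal/mol in electronic energy between the separate, relaxed molecules of the two sides at ωB97M-V/def2-TZVP//B3LYP-D3(BJ)/def2-SVP in the gas phase.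

The discussion now turns from energies to geometry, and to the two pairs of atoms that are coming into bonding distance. How long are N9-C6 and N1-C7 at the saddle point? N1-C7 at the transition state of the allyl member, 2.06 Å, is shorter than N9-C6, 2.16 Å, and N1-C7 at the transition state of the methoxymethyl member, 2.05 Å, is shorter than N9-C6, 2.17 Å. N9-C6 at the transition state of the ethyl member, 2.18 Å, is longer than N1-C7, 2.06 Å, and N9-C6 at the transition state of the methyl member, 2.18 Å, is longer than N1-C7, 2.07 Å.

A distance leaves open what has happened to the bond itself, and the next quantity is bond order. By bond order is meant the Wiberg bond order in the IAO basis, at B3LYP-D3(BJ)/def2-SVP. How far have the two forming bonds come at the saddle point? The calculation finds that N9-C6 stands at 30% of its change in bond order at the transition state of the allyl member, and that N1-C7 stands at 42% of its change in bond order. In the same terms, N9-C6 stands at 30% of its change in bond order at the transition state of the methoxymethyl member, and N1-C7 stands at 43% of its change in bond order. For the remaining two, on average the two forming bonds stand at 36% of their change in bond order at the transition state of the ethyl member, and on average the two forming bonds stand at 36% of their change in bond order at the transition state of the methyl member.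

How evenly do the two bonds change? The optimised saddle point of the allyl path has a synchronicity of 0.83 at the transition state of the allyl member. The other three paths show a synchronicity of 0.83 at the transition state of the methoxymethyl member, a synchronicity of 0.83 at the transition state of the ethyl member and a synchronicity of 0.84 at the transition state of the methyl member.

Where on the path does the saddle point stand? The transition state is early in all four members.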